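Let us start with the ring of atoms in which the bonds change, and write the whole step on the board: `C[C:2]1=[N+:8]([O-:4])CCC1.C1COC([C:6]#[CH:7])O1>>C[C@@:2]12CCC[N:8]1[O:4][CH:7]=[C:6]2C1OCCO1`. As drawn, from left to right, this step is a 1,3-dipolar cycloaddition of a nitrone to an alkyne. At the saddle point the reacting atoms form a ring of five: C2, N8, O4, C7 and C6.

Let us read the two partners. On the left, C2 carries a methyl group and belongs to a five-membered ring with N8, and N8 bears the formal plus charge while O4 bears the formal minus charge. On the right, C6 and C7 are the two ends of a triple bond. C7 carries a hydrogen, and C6 carries a five-membered ring with two oxygens in it. Two bonds form, C2-C6 and O4-C7. C2-N8 drops to a single bond, and C6-C7 is drawn double in the product.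

The saddle point and the minima on both sides are optimised at B3LYP-D3(BJ)/def2-SVP, and every other level is a single point on those geometries. How high is the barrier at the geometry's own level? What does each of the other levels give on these structures? And how large is each shift? Unless something else is named, barriers are counted from the complex of the two partners and given in electronic energy, in the gas phase, at B3LYP-D3(BJ)/def2-SVP.

We begin with the geometry's own level, where the step has to cross a 16.3 kcal/mol barrier at B3LYP-D3(BJ)/def2-SVP in the gas phase, in electronic energy, above the complex of the two partners. Now we write down one functional with two basis sets. The first entry is a 17.6 kcal/mol barrier at M06-2X/6-31G(d)//B3LYP-D3(BJ)/def2-SVP in the gas phase, in electronic energy, above the complex of the two partners. Beside it we put a 19.5 kcal/mol barrier at M06-2X/6-311+G(d,p)//B3LYP-D3(BJ)/def2-SVP in the gas phase, in electronic energy, above the complex of the two partners. Another functional brings a 17.4 kcal/mol barrier at PBE0-D3(BJ)/def2-TZVP//B3LYP-D3(BJ)/def2-SVP in the gas phase, in electronic energy, above the complex of the two partners. The next line on the board carries a 19.4 kcal/mol barrier at ωB97M-V/def2-TZVP//B3LYP-D3(BJ)/def2-SVP in the gas phase, in electronic energy, above the complex of the two partners. The final line carries a 20.7 kcal/mol barrier at ωB97X-D/6-311+G(d,p)//B3LYP-D3(BJ)/def2-SVP in the gas phase, in electronic energy, above the complex of the two partners.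

What separates the two ends of the path? We keep the same order on the board. The geometry's own level has a reaction energy of -39.5 kcal/mol at B3LYP-D3(BJ)/def2-SVP in the gas phase, in electronic energy, between the minima at the two ends of the path. Then we write a reaction energy of -46.0 kcal/mol at M06-2X/6-31G(d)//B3LYP-D3(BJ)/def2-SVP in the gas phase, in electronic energy, between the minima at the two ends of the path. Its neighbour on the board is a reaction energy of -40.4 kcal/mol at M06-2X/6-311+G(d,p)//B3LYP-D3(BJ)/def2-SVP in the gas phase, in electronic energy, between the minima at the two ends of the path. The next functional brings a reaction energy of -42.3 kcal/mol at PBE0-D3(BJ)/def2-TZVP//B3LYP-D3(BJ)/def2-SVP in the gas phase, in electronic energy, between the minima at the two ends of the path. After it we note a reaction energy of -42.0 kcal/mol at ωB97M-V/def2-TZVP//B3LYP-D3(BJ)/def2-SVP in the gas phase, in electronic energy, between the minima at the two ends of the path. The list closes with a reaction energy of -39.8 kcal/mol at ωB97X-D/6-311+G(d,p)//B3LYP-D3(BJ)/def2-SVP in the gas phase, in electronic energy, between the minima at the two ends of the path.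

Now we set each barrier against the geometry's own level, line by line. For the first basis set, in electronic energy in the gas phase, the change from B3LYP-D3(BJ)/def2-SVP to M06-2X/6-31G(d)//B3LYP-D3(BJ)/def2-SVP raises the barrier, counted from the complex of the two partners, by 1.3 kcal/mol. For the second, in electronic energy in the gas phase, the change from B3LYP-D3(BJ)/def2-SVP to M06-2X/6-311+G(d,p)//B3LYP-D3(BJ)/def2-SVP raises the barrier, counted from the complex of the two partners, by 3.2 kcal/mol. On the next line, in electronic energy in the gas phase, the change from B3LYP-D3(BJ)/def2-SVP to PBE0-D3(BJ)/def2-TZVP//B3LYP-D3(BJ)/def2-SVP raises the barrier, counted from the complex of the two partners, by 1.1 kcal/mol. One line down, in electronic energy in the gas phase, the change from B3LYP-D3(BJ)/def2-SVP to ωB97M-V/def2-TZVP//B3LYP-D3(BJ)/def2-SVP raises the barrier, counted from the complex of the two partners, by 3.1 kcal/mol. And on the final line, in electronic energy in the gas phase, the change from B3LYP-D3(BJ)/def2-SVP to ωB97X-D/6-311+G(d,p)//B3LYP-D3(BJ)/def2-SVP raises the barrier, counted from the complex of the two partners, by 4.4 kcal/mol.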